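`C1CC1[N+:5](=[CH2:9])[O-:8].c1ccc(C[C:1]#[CH:4])nc1`

Both reactions share one partner, `C1CC1[N+:5](=[CH2:9])[O-:8]`, in which N5 carries the cyclopropyl ring, a double bond to C9 and the oxygen O8, with a formal positive charge on N5 and a formal negative charge on O8. Both also share the reacting part of the second partner: a terminal alkyne, C1 triple-bonded to C4, with a methylene carbon on C1. For the 2-pyridyl member the reaction is drawn as `C1CC1[N+:5](=[CH2:9])[O-:8].c1ccc(C[C:1]#[CH:4])nc1>>c1ccc(C[C:1]2=[CH:4][O:8][N:5](C3CC3)[CH2:9]2)nc1`, and for the dimethylcarbamoyl member as `C1CC1[N+:5](=[CH2:9])[O-:8].CN(C)C(=O)C[C:1]#[CH:4]>>CN(C)C(=O)C[C:1]1=[CH:4][O:8][N:5](C2CC2)[CH2:9]1`. In each, two bonds form, C9-C1 and O8-C4. C9-N5 drops to a single bond, and C1-C4 drops to a double bond. The product carries a five-membered ring that holds C1, C4, O8, N5 and C9.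

One thing differs: the group on the methylene carbon. In one member it is a pyridine ring, attached through the ring carbon next to the ring nitrogen; in the other it is a dimethylcarbamoyl group, attached through its carbonyl carbon. This group stands on no reacting atom, and one methylene carbon separates it from C1, an atom that gains a bond. Does a change at this distance reach the barrier? Does it reach the transition state, and does it touch one new bond and spare the other?

For the energies, unless something else is named, an energy here is an electronic energy at ωB97M-V/def2-TZVP on geometries from B3LYP-D3(BJ)/def2-SVP in the gas phase and a barrier is counted from the separated molecules. The 2-pyridyl member has a barrier of 14.0 kcal/mol in electronic energy above the separated molecules at ωB97M-V/def2-TZVP//B3LYP-D3(BJ)/def2-SVP in the gas phase for the 2-pyridyl member. The dimethylcarbamoyl member has a barrier of 13.0 kcal/mol in electronic energy above the separated molecules at ωB97M-V/def2-TZVP//B3LYP-D3(BJ)/def2-SVP in the gas phase for the dimethylcarbamoyl member. Set side by side, the barrier in electronic energy above the separated molecules at ωB97M-V/def2-TZVP//B3LYP-D3(BJ)/def2-SVP in the gas phase of the 2-pyridyl member lies 1.1 kcal/mol above that of the dimethylcarbamoyl member.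

Now the transition states of the two members. By bond order is meant the Wiberg bond order in the IAO basis, at B3LYP-D3(BJ)/def2-SVP. In the calculation, the transition state is early in both members. The varied group lies on the C1 side of the alkyne. The bond to ask about next is C9-C1, and then O8-C4. How far has each come? For one member the optimised structure answers directly: C9-C1 and O8-C4 are about equally far along at the transition state of the dimethylcarbamoyl member. Across the pair, the two members are about the same in the mean share of their change in bond order that the two forming bonds have made, the share of its change in bond order that C9-C1 has made, the share of its change in bond order that O8-C4 has made and the synchronicity, all at the transition state.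

Where does the step end? The new ring is in place in both members, and the reaction energy in electronic energy between the separate, relaxed molecules of the two sides at ωB97M-V/def2-TZVP//B3LYP-D3(BJ)/def2-SVP in the gas phase for the dimethylcarbamoyl member, -51.1 kcal/mol, is lower than that for the 2-pyridyl member, -49.8 kcal/mol. A second pair of barriers stands beside the first: the barrier in electronic energy above the separated molecules at B3LYP-D3(BJ)/def2-SVP in the gas phase for the dimethylcarbamoyl member, 7.7 kcal/mol, and that for the 2-pyridyl member, 8.4 kcal/mol, are about the same.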